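`FC(F)C[C:3]#[CH:8].Cl[B:1](Cl)[Cl:7]`

Note to self: start from the drawing. C8 is the alkyne end and carries one hydrogen. C3 is the inner alkyne carbon and carries a methylene group, and that methylene leads on to a carbon with two fluorines. B1 carries three chlorines, one of them Cl7. The step as drawn: `FC(F)C[C:3]#[CH:8].Cl[B:1](Cl)[Cl:7]>>FC(F)C/[C:3](=[CH:8]/[B:1](Cl)Cl)[Cl:7]`. Reading across, C8-B1 and C3-Cl7 are the new bonds, and B1-Cl7 breaks. C8-C3 is drawn triple on the left and double on the right. B1 keeps its other two chlorines, and C8 keeps its hydrogen.

As drawn, from left to right, this step is a haloboration of an alkyne, boron and the halogen adding to one side over four centres.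

What should this cost, going by the structures alone? The forecaster reasoned that one boron-chlorine bond and one pi bond would be traded for a carbon-boron bond and a carbon-chlorine bond. The bonds made should outweigh the bonds broken, so the addition should run downhill. The fluorinated chain should temper that release slightly, and it should also raise the barrier. The forecaster pictured a single four-centre passage, and it reasoned that partial charge separation with no solvent help would push the barrier up.

So how high is the saddle point? The level is ωB97M-V/def2-TZVP//B3LYP-D3(BJ)/def2-SVP in the gas phase and the energies are given in electronic energy, unless something else is named; a barrier is counted from the separated molecules. The calculation finds a 14.7 kcal/mol barrier in electronic energy above the separated molecules at ωB97M-V/def2-TZVP//B3LYP-D3(BJ)/def2-SVP in the gas phase. The blind forecast of 19.0 kcal/mol for the barrier in electronic energy above the separated molecules at ωB97M-V/def2-TZVP//B3LYP-D3(BJ)/def2-SVP in the gas phase lies 4.3 kcal/mol over the calculated value.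

Next question: what happens to that figure when the method changes? Keeping the structures of the saddle point and of the minima on both sides as B3LYP-D3(BJ)/def2-SVP gave them, the barrier in electronic energy above the separated molecules in the gas phase is 9.8 kcal/mol at B3LYP-D3(BJ)/def2-SVP, 14.0 kcal/mol at B3LYP-D3(BJ)/def2-TZVP, 17.7 kcal/mol at M06-2X/def2-TZVP, 16.4 kcal/mol at ωB97X-D/def2-TZVP and 14.7 kcal/mol at ωB97M-V/def2-TZVP. Taking the shifts one at a time, in electronic energy in the gas phase, the change from B3LYP-D3(BJ)/def2-SVP to B3LYP-D3(BJ)/def2-TZVP//B3LYP-D3(BJ)/def2-SVP raises the barrier, counted from the separated molecules, by 4.2 kcal/mol. Next, in electronic energy in the gas phase, the change from B3LYP-D3(BJ)/def2-SVP to ωB97X-D/def2-TZVP//B3LYP-D3(BJ)/def2-SVP raises the barrier, counted from the separated molecules, by 6.6 kcal/mol. And for the third, in electronic energy in the gas phase, the change from B3LYP-D3(BJ)/def2-SVP to M06-2X/def2-TZVP//B3LYP-D3(BJ)/def2-SVP raises the barrier, counted from the separated molecules, by 7.9 kcal/mol.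

Continuum media come last, two models for each of two solvents. Taking the solvents in turn, going from the gas phase to a conductor-like polarizable continuum model of acetonitrile at B3LYP-D3(BJ)/def2-SVP, in electronic energy, lowers the barrier, counted from the separated molecules, by 5.0 kcal/mol, and going from the gas phase to the SMD (solvation model based on density) continuum model of acetonitrile at B3LYP-D3(BJ)/def2-SVP, in electronic energy, lowers the barrier, counted from the separated molecules, by 5.5 kcal/mol. Repeating that for the second solvent, going from the gas phase to a conductor-like polarizable continuum model of toluene at B3LYP-D3(BJ)/def2-SVP, in electronic energy, lowers the barrier, counted from the separated molecules, by 2.6 kcal/mol, and going from the gas phase to the SMD (solvation model based on density) continuum model of toluene at B3LYP-D3(BJ)/def2-SVP, in electronic energy, lowers the barrier, counted from the separated molecules, by 2.5 kcal/mol.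

Where does the step lead? The step ends with a reaction energy in electronic energy between the minima at the two ends of the path at ωB97M-V/def2-TZVP//B3LYP-D3(BJ)/def2-SVP in the gas phase that comes to -15.0 kcal/mol. The path also carries a reaction energy in electronic energy between the minima at the two ends of the path at B3LYP-D3(BJ)/def2-SVP in the gas phase that comes to -16.4 kcal/mol. The two sides show a reaction energy in electronic energy between the separate, relaxed molecules of the two sides at ωB97M-V/def2-TZVP//B3LYP-D3(BJ)/def2-SVP in the gas phase that comes to -19.2 kcal/mol. The blind forecast of -22.0 kcal/mol for the reaction energy in electronic energy between the separate, relaxed molecules of the two sides at ωB97M-V/def2-TZVP//B3LYP-D3(BJ)/def2-SVP in the gas phase lies 2.8 kcal/mol under the calculated value.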